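A: Start from the drawing, `C[C:4]1=[CH:9][O:5][NH:7][CH:8]=C1`. It is a six-membered ring. C4 carries a methyl group and is double-bonded to C9. C9 is bonded to O5, O5 to N7, and N7 bears a hydrogen and is bonded to C8. C8 is part of the other ring alkene.

B: And the product?

A: `C[C:4]1(/[CH:9]=[O+:5]\[NH-:7])C=[CH:8]1`. C4 has become a quaternary carbon in a three-membered carbon ring. The side chain on C4 runs from C9 to O5 to N7, with a formal positive charge on O5 and a formal negative charge on N7.

B: So C4-C8 forms and N7-C8 breaks. What do the drawn double bonds do?

A: C4-C9 drops to a single bond. C9-O5 rises to a double bond. At the transition state the reacting atoms make a ring of five atoms.

B: What would one say from the structures alone?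

A: A forecaster reasoned that a small unsaturated ring and a charge-separated side chain should put the product high above the reactant. It reasoned that the transition state should therefore look like the product and come late. It expected the barrier to exceed that energy gap.

B: And the sequence?

A: The forecaster thought that the bond from nitrogen to C8 would be the weak link. It reasoned that nitrogen could take up negative charge while C8 could become cationic, mistakenly placing C8 next to the alkene, when C8 is itself an alkene carbon and the cation would be vinylic. It expected the break to run ahead of the ring closure, through a single transition state but in two recognisable stages.

B: Then let us walk the path. Conventions, please.

A: For the energies, the level is B3LYP-D3(BJ)/def2-SVP in the gas phase and the energies are given in electronic energy, unless something else is named; a barrier is counted from the minimum at the reactant end of the path. For the bonds, by bond order is meant the Wiberg bond order in the IAO basis, by charge the IAO charge.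

B: Where do C4 and C8 stand at the start of the stretch, and does nitrogen still grip C8?

A: In the calculation, at 3% of the stretch of the path in which the bonds change the electronic energy at B3LYP-D3(BJ)/def2-SVP in the gas phase is 59.7 kcal/mol above the minimum at the reactant end of the path, with C4-C8 at 1.97 Å (bond order 0.22), N7-C8 at 1.43 Å (1.14).

B: Next I would look at the top. How high is it?

A: The saddle point gives a barrier of 97.5 kcal/mol in electronic energy above the minimum at the reactant end of the path at B3LYP-D3(BJ)/def2-SVP in the gas phase. A single-point energy on the same geometry yields a barrier of 100.0 kcal/mol in electronic energy above the minimum at the reactant end of the path at ωB97M-V/def2-TZVP//B3LYP-D3(BJ)/def2-SVP in the gas phase.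

B: That settles the height.

A: The blind forecast of 52.0 kcal/mol for the barrier in electronic energy above the minimum at the reactant end of the path at B3LYP-D3(BJ)/def2-SVP in the gas phase was 45.5 kcal/mol too low.

B: Where on the stretch does that top lie?

A: Computed, the transition state comes at 61% of the stretch of the path in which the bonds change. On its position, the blind forecast that the transition state would be late holds: judged by how far the bond changes have come, the transition state is late.

B: Which of the two bonds has come further there?

A: The bond orders say that at the transition state, C4-C8 is further along than N7-C8. Regarding the sequence over the whole path: the blind forecast that N7-C8 would change before C4-C8 along the path does not hold: along the path N7-C8 lags behind C4-C8.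

B: Can that be pinned to places on the path?

A: Yes: C4-C8 reaches half of its change at 21% of the stretch of the path in which the bonds change, and N7-C8 reaches half of its change at 53% of that stretch.

B: And the number of stages?

A: The blind forecast that the path would run in two stages does not hold: the path runs in one stage.

B: Last, the product end. What is left between N7 and C8, and what is the energy there?

A: At the close of the stretch, at 100% of the stretch of the path in which the bonds change the electronic energy at B3LYP-D3(BJ)/def2-SVP in the gas phase is 89.4 kcal/mol above the minimum at the reactant end of the path, with C4-C8 at 1.55 Å (bond order 0.87), N7-C8 at 2.46 Å (0.10).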